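Let us stand at the board and read the groups as drawn: `CC[C@@H:7](Cc1ccccc1)[C:1](=O)[CH:3]=[N+:2]=[N-:9]>>CC[C@@H:7](Cc1ccccc1)[CH:3]=[C:1]=O.[N:2]#[N:9]`. On the left, C1 carries the carbonyl oxygen and has two carbon neighbours, C3 and C7. C3 carries one hydrogen and the nitrogen pair N2 and N9. C7 is a stereocentre that bears an ethyl group, a benzyl group and one hydrogen. On the right, C7 sits on C3, the chain C3 and C1 belongs to a ketene, and N2 and N9 stand apart as dinitrogen. Reading across, we see that C7-C3 forms, while C7-C1 and C3-N2 break. C1-C3 rises to a double bond, and N2-N9 to a triple bond.

The step drawn here, read from left to right, is a Wolff rearrangement.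

How high should the climb be? The forecaster pictured one concerted step. It reasoned that the barrier would depend mainly on how far the carbon-nitrogen bond at C3 would have to stretch. The forecaster thought that the carbonyl group would help the loss of dinitrogen. The forecaster judged that the secondary carbon C7 would migrate reasonably well. It argued that one step would have to pay for partial carbon-nitrogen cleavage and the onset of migration at once.

And the far end of the step? The forecaster reasoned that the nitrogen-nitrogen triple bond and the release of free dinitrogen would more than compensate for the loss of the conjugated reactant. The step should be clearly exothermic.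

Now we need energies. What follows is electronic energy at ωB97M-V/def2-TZVP on geometries from B3LYP-D3(BJ)/def2-SVP in the gas phase wherever nothing else is named, with each barrier counted from the reactant at its lowest located minimum.

For our saddle point, we have a barrier of 41.7 kcal/mol in electronic energy above the reactant at its lowest located minimum at ωB97M-V/def2-TZVP//B3LYP-D3(BJ)/def2-SVP in the gas phase. The blind forecast of 28.0 kcal/mol for the barrier in electronic energy above the reactant at its lowest located minimum at ωB97M-V/def2-TZVP//B3LYP-D3(BJ)/def2-SVP in the gas phase lies 13.7 kcal/mol under the calculated value.

Where do we start the count? The path has a minimum of its own at the reactant end, and we may count from that point too. That count yields a barrier of 39.1 kcal/mol in electronic energy above the minimum at the reactant end of the path at ωB97M-V/def2-TZVP//B3LYP-D3(BJ)/def2-SVP in the gas phase.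

Let us turn to the level of theory. On the geometries optimised at B3LYP-D3(BJ)/def2-SVP, the saddle point's and those of the minima on both sides, the barrier in electronic energy above the reactant at its lowest located minimum in the gas phase comes to 50.1 kcal/mol at B3LYP-D3(BJ)/def2-SVP, 47.5 kcal/mol at M06-2X/6-31G(d), 46.4 kcal/mol at ωB97X-D/6-311+G(d,p) and 41.7 kcal/mol at ωB97M-V/def2-TZVP. We can take two of these one at a time. Set against B3LYP-D3(BJ)/def2-SVP, M06-2X/6-31G(d)//B3LYP-D3(BJ)/def2-SVP lowers the barrier, counted from the reactant at its lowest located minimum, by 2.6 kcal/mol, both in electronic energy in the gas phase. Set against B3LYP-D3(BJ)/def2-SVP, ωB97X-D/6-311+G(d,p)//B3LYP-D3(BJ)/def2-SVP lowers the barrier, counted from the reactant at its lowest located minimum, by 3.8 kcal/mol, both in electronic energy in the gas phase.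

That leaves the place where the step leads. We find a reaction energy in electronic energy between the minima at the two ends of the path at B3LYP-D3(BJ)/def2-SVP in the gas phase that comes to -25.8 kcal/mol. We also have a reaction energy in electronic energy between the minima at the two ends of the path at ωB97M-V/def2-TZVP//B3LYP-D3(BJ)/def2-SVP in the gas phase that comes to -35.5 kcal/mol. The calculation adds a reaction energy in electronic energy between the separate, relaxed molecules of the two sides at ωB97M-V/def2-TZVP//B3LYP-D3(BJ)/def2-SVP in the gas phase that comes to -31.3 kcal/mol. The blind forecast of -30.0 kcal/mol for the reaction energy in electronic energy between the separate, relaxed molecules of the two sides at ωB97M-V/def2-TZVP//B3LYP-D3(BJ)/def2-SVP in the gas phase lies 1.3 kcal/mol over the calculated value and counts as a hit.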